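Start with the bonds that have to be made and broken, named by their labels, in this step: `C/[N:5]=[N+:8](\C)[N-:9]C(=O)C(F)(F)F.C=CC[CH:2]=[CH2:1]>>C=CC[C@H:2]1[N:5](C)[N:8](C)[N:9](C(=O)C(F)(F)F)[CH2:1]1`. The step drawn here, read from left to right, is a 1,3-dipolar cycloaddition of an azimine to an alkene.

Take the partners one at a time. What is the azimine? It is a chain of three nitrogens, N5, N8 and N9. N5 carries a methyl group and is joined to N8 by a double bond. N8 also carries a methyl group and has the formal plus charge. N9, at the other end, has the formal minus charge and carries a trifluoroacetyl group through its carbonyl carbon. And the alkene? It is a five-carbon chain with a double bond at each end. One of those reacts, the one between C2 and C1. C1 is a terminal methylene; C2 bears one hydrogen and an allyl group, which holds the second double bond.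

Which bonds must you make? Two: N5-C2 and N9-C1, so each end of the nitrogen chain takes one carbon of the alkene. Which must you break? No bond breaks outright. N5-N8 drops to a single bond, and C2-C1 drops to a single bond. The transition state here has the exo shape. What do you have in the product? A new five-membered ring of three nitrogens and two carbons, with no formal charge left on N8 or N9. C2 now bears N5, and C1 bears N9.

Counted from the separated molecules: electronic energies, gas phase, geometries from B3LYP-D3(BJ)/def2-SVP throughout. Between B3LYP-D3(BJ)/def2-SVP and B3LYP-D3(BJ)/def2-TZVP this step's barrier moves by +7.1 kcal/mol: from 2.6 kcal/mol to 9.7 kcal/mol. The 154 steps of its class computed alike show +6.4 kcal/mol in the median for that change, eight of ten between +4.5 kcal/mol and +7.8 kcal/mol: this step lies inside that span. What to allow for on a next step of this class computed alike: 1.9 kcal/mol around the barrier at B3LYP-D3(BJ)/def2-SVP with the class's median added, as in eight of ten or more of these steps. This step's own sum, 9.0 kcal/mol, misses its barrier at B3LYP-D3(BJ)/def2-TZVP by 0.7 kcal/mol: within the allowance.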